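Let us look at what we have on the board: `CC(=O)[N-:3]/[N+:9](C)=[N:2]/C` and `Br[C:5]#[CH:1]`. We read the nitrogen chain from one end to the other. N3 carries the acetyl group and a formal negative charge. N9, in the middle, carries a methyl group and a formal positive charge, and N2, at the other end, carries a methyl group of its own. On the alkyne, C5 carries the bromine atom and C1 carries the one hydrogen. Each end of the chain can meet either carbon, and that is our fork.

Path 1 is drawn as `CC(=O)[N-:3]/[N+:9](C)=[N:2]/C.Br[C:5]#[CH:1]>>CC(=O)[N:3]1[N:9](C)[N:2](C)[CH:1]=[C:5]1Br`. Here N2-C1 forms and N3-C5 forms. The bromine-bearing carbon ends up bonded to the nitrogen with the acetyl group. Path 2 is drawn as `CC(=O)[N-:3]/[N+:9](C)=[N:2]/C.Br[C:5]#[CH:1]>>CC(=O)[N:3]1[N:9](C)[N:2](C)[C:5](Br)=[CH:1]1`. Here N2-C5 forms and N3-C1 forms. The bromine-bearing carbon now ends up bonded to the nitrogen with the methyl group. Each path forms two bonds and closes a five-membered ring of N3, N9, N2, C1 and C5. In both drawings N2-N9, double in the chain, drops to a single bond, and the carbon-carbon triple bond of the alkyne becomes a double bond in the ring.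

What would one expect from these structures alone? The forecaster mistakenly reasoned that the lone pairs of bromine would push density onto C5 and so leave C1 the more electrophilic carbon; such donation in fact pushes density towards the far carbon, C1. It reasoned that the formally anionic N3 would stay the nucleophilic end of the dipole despite the acetyl group. It thought that N3 should meet C1 and that N2 should meet C5. The forecaster argued that bromine would come into close quarters with the acetyl carbonyl on path 1. It reasoned that the methyl group on N2 would be the smaller neighbour for bromine on path 2. The forecaster expected that path 2 would have the lower barrier, and that a clear gap would separate the two paths.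

Barriers are counted from the separated molecules; unless something else is named they are given in electronic energy, in the gas phase, at ωB97M-V/def2-TZVP//B3LYP-D3(BJ)/def2-SVP. The blind forecast that path 2 would have the lower barrier does not hold: the barrier in electronic energy above the separated molecules at ωB97M-V/def2-TZVP//B3LYP-D3(BJ)/def2-SVP in the gas phase on path 1, 12.2 kcal/mol, is lower than that on path 2, 13.3 kcal/mol. On the size of the gap, the blind forecast of 2.0 kcal/mol for the gap by which path 2 would lie below the other, both barriers taken in electronic energy above the separated molecules at ωB97M-V/def2-TZVP//B3LYP-D3(BJ)/def2-SVP in the gas phase, came out 3.1 kcal/mol too large.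

Now we follow each path to its saddle point, keeping the same labels. By bond order is meant the Wiberg bond order in the IAO basis, at B3LYP-D3(BJ)/def2-SVP. The reacting atoms at the transition state of path 1 form a ring of five atoms. Looking at the two new contacts there, N3-C5 at the transition state of path 1, 2.32 Å, is longer than N2-C1, 2.10 Å. In terms of progress, N2-C1 stands at 31% of its change in bond order at the transition state of path 1, and N3-C5 stands at 23% of its change in bond order.

We take path 2 the same way, with N2-C5 and N3-C1 as the bonds to watch. In the optimised structure, N2-C5 at the transition state of path 2, 2.27 Å, is longer than N3-C1, 2.13 Å. N2-C5 stands at 25% of its change in bond order at the transition state of path 2, and N3-C1 stands at 28% of its change in bond order.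

Where on the way to the ring do these two saddle points stand? The transition state is early in both paths.

Now we set the two paths side by side on the board. Path 1 is favoured over path 2, of the paths computed. The barrier in electronic energy above the separated molecules at ωB97M-V/def2-TZVP//B3LYP-D3(BJ)/def2-SVP in the gas phase of path 2 lies 1.1 kcal/mol above that of path 1.

Next we turn to the two ring products. The reaction energy in electronic energy between the separate, relaxed molecules of the two sides at ωB97M-V/def2-TZVP//B3LYP-D3(BJ)/def2-SVP in the gas phase on path 1, -66.1 kcal/mol, and that on path 2, -66.5 kcal/mol, are about the same.

One more pair of barriers belongs on the board: the barrier in electronic energy above the separated molecules at B3LYP-D3(BJ)/def2-SVP in the gas phase on path 1, 6.6 kcal/mol, and that on path 2, 6.9 kcal/mol, are about the same.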